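The reactant side holds two molecules: a three-atom chain of carbon, nitrogen and nitrogen, drawn with a negative formal charge on the carbon and a positive one on the middle nitrogen, and plain ethane. The whole change is `C/[N:2]=[NH+:3]\[CH-:4]C.C[CH3:9]>>C[NH:2][NH:3][CH:4](C)[CH2:9]C`. Two bonds form, C4-C9 and N2-H9, and one breaks, C9-H9. The product is an open-chain hydrazine. For the starting geometry, at the reactant end of the path the two partners lie side by side in one complex.

Bond by bond, the Wiberg order (IAO basis, at B3LYP-D3(BJ)/def2-SVP) at the reactant end of the path, then at the transition state, then at the product end: C4-C9 0.00, 0.33, 0.98; N2-H9 0.01, 0.50, 0.91; C9-H9 0.95, 0.43, 0.00; C4-N3 1.44, 1.38, 0.99; N3-N2 1.34, 1.09, 1.02.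

H9 is the ethane hydrogen that ends up on the methyl-bearing nitrogen N2, while C9 is the ethane carbon it leaves. In the five-membered ring of reacting atoms, among the bonds that form or break the one furthest along at the transition state is N2-H9, which forms, at 55% of its change in bond order; the one least far along is C4-C9, which forms, at 34%.

The IAO charges on the named atoms, at B3LYP-D3(BJ)/def2-SVP, in e, again at the reactant end of the path, the transition state and the product end: C4 -0.17, -0.02, 0.01; C9 -0.38, -0.44, -0.24; H9 0.14, 0.17, 0.21; N2 -0.35, -0.34, -0.30; N3 0.02, -0.11, -0.32.

N3 is the middle nitrogen of the chain, carrying a hydrogen and the drawn positive charge, with N2 on one side and C4 on the other. The calculation finds that on the way to the transition state N3 has become more negative by 0.13 e: the largest such shift among the named atoms. C4 is the chain carbon drawn as the carbanion, with a methyl group and a hydrogen on it and N3 next door. For this end of the chain, the largest shift toward positive charge among the named atoms on the way to the transition state is C4's: 0.15 e. By the transition state about half of the shift in charge on the named atoms has taken place. Added up over the changing bonds that end at one atom, the Wiberg orders at the reactant end of the path, at the transition state and at the product end come to: N3 (C4-N3 and N3-N2): 2.78, 2.47, 2.01, at the transition state neither lowest nor highest by as much as 0.10; C4 (C4-C9 and C4-N3): 1.44, 1.71, 1.97, at the transition state neither lowest nor highest by as much as 0.10.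

Inserting the chain into the C9-H9 bond of ethane comes with a 42.4 kcal/mol barrier in electronic energy above the separated molecules at ωB97M-V/def2-TZVP//B3LYP-D3(BJ)/def2-SVP in the gas phase.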